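`CC(=O)[CH:2]=[N+:7]=[N-:4].Fc1ccc(C[C:1]#[CH:9])cc1`

I start with the atoms that will react. C2 carries the acetyl group and one hydrogen, and it is bonded to N7, with N4 at the end of that chain. C1 carries a methylene group that leads to a fluorinated aryl ring. C9 carries one hydrogen. I write the reaction down: `CC(=O)[CH:2]=[N+:7]=[N-:4].Fc1ccc(C[C:1]#[CH:9])cc1>>CC(=O)[C@H:2]1[N:7]=[N:4][C:1](Cc2ccc(F)cc2)=[CH:9]1`.

The step drawn here, read from left to right, is a 1,3-dipolar cycloaddition of a diazo compound to an alkyne.

C2-C9 forms and N4-C1 forms. That closes a ring of five atoms: C2, N7, N4, C1 and C9. C2-N7 drops to a single bond, and C9-C1 drops to a double bond.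

What would one expect from this? The forecaster reasoned that the acetyl group would pull electron density from the dipole. It expected C2 to be less nucleophilic for that, and the barrier to be raised against an unsubstituted diazo compound. It reasoned that the alkyne side would offer little help. The forecaster judged that gaining the two sigma bonds at the cost of pi bonding would be strongly favourable. It expected the acetyl group to lose its conjugation once C2 became tetrahedral. The step should be clearly exothermic and somewhat less so than for a bare diazo compound.

How high is the climb? I fix the convention: energies are given in electronic energy at ωB97M-V/def2-TZVP//B3LYP-D3(BJ)/def2-SVP in the gas phase and a barrier is counted from the separated molecules, unless something else is named. The calculation gives a barrier of 16.8 kcal/mol at ωB97M-V/def2-TZVP//B3LYP-D3(BJ)/def2-SVP in the gas phase, in electronic energy, above the separated molecules. As for that climb, the blind forecast of 22.0 kcal/mol for the barrier in electronic energy above the separated molecules at ωB97M-V/def2-TZVP//B3LYP-D3(BJ)/def2-SVP in the gas phase proved 5.2 kcal/mol too high.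

Now I walk through the kinds of energy. Next comes a barrier of 17.9 kcal/mol at ωB97M-V/def2-TZVP//B3LYP-D3(BJ)/def2-SVP in the gas phase, in electronic energy with zero-point energy, above the separated molecules. Then I have a barrier of 17.4 kcal/mol at ωB97M-V/def2-TZVP//B3LYP-D3(BJ)/def2-SVP in the gas phase, in enthalpy, above the separated molecules. The next stop is a barrier of 30.7 kcal/mol at ωB97M-V/def2-TZVP//B3LYP-D3(BJ)/def2-SVP in the gas phase, in free energy (harmonic, 1 atm), above the separated molecules. The other standard state brings a barrier of 28.8 kcal/mol at ωB97M-V/def2-TZVP//B3LYP-D3(BJ)/def2-SVP in the gas phase, in free energy (harmonic, 1 M), above the separated molecules.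

Grimme's treatment of low modes places each vibration's entropy between that of a harmonic oscillator and that of a free rotor, the softer the vibration the closer to the rotor, while zero-point energy and enthalpy stay harmonic. With it I reach a barrier of 31.7 kcal/mol at ωB97M-V/def2-TZVP//B3LYP-D3(BJ)/def2-SVP in the gas phase, in free energy (low modes after Grimme, 1 atm), above the separated molecules. The last of this series is a barrier of 29.8 kcal/mol at ωB97M-V/def2-TZVP//B3LYP-D3(BJ)/def2-SVP in the gas phase, in free energy (low modes after Grimme, 1 M), above the separated molecules.

Now I keep the geometries and swap the method. One set of structures, the saddle point and the minima on both sides as optimised at B3LYP-D3(BJ)/def2-SVP, gives a barrier in electronic energy above the separated molecules in the gas phase of 13.1 kcal/mol at B3LYP-D3(BJ)/def2-SVP, 19.6 kcal/mol at B3LYP/6-31G(d), 14.9 kcal/mol at M06-2X/6-31G(d), 12.3 kcal/mol at PBE0-D3(BJ)/def2-SVP and 16.8 kcal/mol at ωB97M-V/def2-TZVP. I check the gaps one at a time. With B3LYP-D3(BJ)/def2-SVP as the reference, B3LYP/6-31G(d)//B3LYP-D3(BJ)/def2-SVP gives a barrier, counted from the separated molecules, that is 6.5 kcal/mol higher, in electronic energy in the gas phase. Next, with B3LYP-D3(BJ)/def2-SVP as the reference, M06-2X/6-31G(d)//B3LYP-D3(BJ)/def2-SVP gives a barrier, counted from the separated molecules, that is 1.8 kcal/mol higher, in electronic energy in the gas phase. Then with B3LYP-D3(BJ)/def2-SVP as the reference, PBE0-D3(BJ)/def2-SVP//B3LYP-D3(BJ)/def2-SVP moves the barrier, counted from the separated molecules, by no more than 0.8 kcal/mol, in electronic energy in the gas phase: the two values count as about the same.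

Last I swap the surroundings. To begin, at B3LYP-D3(BJ)/def2-SVP, in electronic energy, a conductor-like polarizable continuum model of acetonitrile in place of the gas phase raises the barrier, counted from the separated molecules, by 3.6 kcal/mol. Then at B3LYP-D3(BJ)/def2-SVP, in electronic energy, the SMD (solvation model based on density) continuum model of acetonitrile in place of the gas phase raises the barrier, counted from the separated molecules, by 2.8 kcal/mol. For the other solvent, at B3LYP-D3(BJ)/def2-SVP, in electronic energy, a conductor-like polarizable continuum model of toluene in place of the gas phase raises the barrier, counted from the separated molecules, by 1.9 kcal/mol. And at B3LYP-D3(BJ)/def2-SVP, in electronic energy, the SMD (solvation model based on density) continuum model of toluene in place of the gas phase raises the barrier, counted from the separated molecules, by 1.4 kcal/mol.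

Where does the step lead? On the reaction energy, the blind forecast of -33.0 kcal/mol for the reaction energy in electronic energy between the separate, relaxed molecules of the two sides at ωB97M-V/def2-TZVP//B3LYP-D3(BJ)/def2-SVP in the gas phase proved 18.0 kcal/mol too high. The path ends with a -44.3 kcal/mol reaction energy at ωB97M-V/def2-TZVP//B3LYP-D3(BJ)/def2-SVP in the gas phase, in electronic energy, between the minima at the two ends of the path. The separated molecules show a -51.0 kcal/mol reaction energy at ωB97M-V/def2-TZVP//B3LYP-D3(BJ)/def2-SVP in the gas phase, in electronic energy, between the separate, relaxed molecules of the two sides. I also find a -40.5 kcal/mol reaction energy at B3LYP-D3(BJ)/def2-SVP in the gas phase, in electronic energy, between the minima at the two ends of the path.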